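Look at the two structures with me, `C[C-:8]=[N+:9]=[C:6](O)[CH2:2][CH3:3]` on the left and `[CH2:2]=[C:6](O)[N:9]=[C:8](C)[CH3:3]` on the right, and start where the forecaster started. The forecaster thought at once of a methyl group changing places inside one molecule. You can read that off the drawing yourself. C3 is the methyl carbon of the ethyl group, and it is bonded to the methylene carbon C2. C2 is bonded to C6, which also bears the hydroxyl group. C6 is joined to N9, which carries the formal positive charge, and N9 is joined to C8, which carries the formal negative charge and a methyl group of its own. In the product C3 sits on C8, and C2 has become a terminal methylene carbon. The bond C3-C2 breaks. The bond C3-C8 forms. Both formal charges are gone in the product as drawn.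

How high should the barrier be? The forecaster reasoned that a migrating methyl group has neither a lone pair nor a pi system to support a carbon bonded partly to two ends. It expected this to make the shift costly. The forecaster thought that the negatively charged C8 would be a good nucleophile, and that the hydroxyl group on C6 could help the developing double bond to C2. It also expected the change from a charge-separated species to a neutral conjugated one to release a lot of energy. Even so, the forecaster judged that the cost of moving a methyl carbon between two carbons through a cyclic arrangement would leave a high barrier.

Where on the path should the saddle point lie? The forecaster argued that the energy released should pull the transition state toward the reactant side. The old bond to C2 should then be stretched but not yet broken, and the new bond to C8 was expected to be the longer of the two.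

Now to the calculation, geometry before energy. What kind of path is it? Following it from end to end, the path runs in one stage, and the saddle point has a single imaginary frequency of 642i cm-1. You begin with C3-C2 at 1.52 Å at the reactant end of the path. The optimised saddle point has C3-C2 at 2.10 Å at the transition state. On that distance, the forecast of 2.05 Å for C3-C2 came out 0.05 Å too short, which counts as a hit. And the other contact of the methyl carbon? The same structure shows C3-C8 at 2.29 Å. The forecast of 2.30 Å for C3-C8 came out 0.01 Å too long, which counts as a hit. When the shift is complete, you find C3-C8 at 1.51 Å at the product end of the path.

Distances are one way to place a saddle point; bond orders are another. A word on terms: by bond order is meant the Wiberg bond order in the IAO basis, by charge the IAO charge, at B3LYP-D3(BJ)/def2-SVP. The migrating carbon is found with C3-C2 with a bond order of 0.52 at the transition state and C3-C8 with a bond order of 0.42. Counted as progress, C3-C2 stands at 50% of its change in bond order, and C3-C8 stands at 41% of its change in bond order. For the pair, the two forming and breaking bonds have made 45% of their change in bond order on average. As to where that puts the saddle point, the blind forecast that the transition state would be early does not hold: the saddle point is central.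

The backbone takes part too. The calculation finds C6-C2 with a bond order of 1.33 at the transition state and C6-N9 with a bond order of 1.31.

What is left? The energies, and you need the convention for them: barriers are counted from the minimum at the reactant end of the path; unless something else is named they are given in electronic energy, in the gas phase, at ωB97M-V/def2-TZVP//B3LYP-D3(BJ)/def2-SVP. Across the whole step the computed result is a reaction energy in electronic energy between the minima at the two ends of the path at ωB97M-V/def2-TZVP//B3LYP-D3(BJ)/def2-SVP in the gas phase that comes to -33.1 kcal/mol. How high is the climb to the saddle point? The methyl shift faces a barrier of 60.4 kcal/mol in electronic energy above the minimum at the reactant end of the path at ωB97M-V/def2-TZVP//B3LYP-D3(BJ)/def2-SVP in the gas phase. Here the blind forecast of 40.0 kcal/mol for the barrier in electronic energy above the minimum at the reactant end of the path at ωB97M-V/def2-TZVP//B3LYP-D3(BJ)/def2-SVP in the gas phase came out 20.4 kcal/mol too low.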